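What bonds have to be made and broken in `CC(=O)[CH:3]=[N+:8]=[N-:6].CC(=O)[C:1]#[CH:5]>>CC(=O)[C@H:3]1[N:8]=[N:6][CH:5]=[C:1]1C(C)=O`, and what barrier does this step have?

Two bonds have to be made, C3-C1 and N6-C5. Nothing is broken outright as drawn: C3-N8 drops to a single bond, and C1-C5 drops to a double bond. As drawn, from left to right, this step is a 1,3-dipolar cycloaddition of a diazo compound to an alkyne.

Let us read the two partners one at a time. The diazo compound `CC(=O)[CH:3]=[N+:8]=[N-:6]` holds a chain of three atoms, C3, N8 and N6: C3 is double-bonded to N8, and N8 is double-bonded to N6. N8 carries the formal positive charge and N6 the formal negative charge. C3 bears one hydrogen and an acetyl group, whose carbonyl carbon is bonded directly to C3. N6 is bonded to N8 alone.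

The alkyne `[CH:5]#[C:1]C(C)=O` has a triple bond between C1 and C5. C1 bears a second acetyl group, and C5 bears one hydrogen, so the alkyne is terminal.

Now pair the ends as the labels direct. C3, the carbon end of the chain, bonds to C1, the alkyne carbon with the acetyl group. N6, the nitrogen end of the chain, bonds to C5, the alkyne carbon with the hydrogen.

The product `CC(=O)[C:1]1=[CH:5][N:6]=[N:8][C@@H:3]1C(C)=O` has a new five-membered ring of C3, N8, N6, C5 and C1, and it carries neither formal charge. C3 now bears four single bonds, to N8, C1, its hydrogen and its acetyl group, and it is a stereocentre. A double bond joins N8 and N6, and C1 keeps its acetyl group and C5 its hydrogen on the ring's carbon-carbon double bond.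

Electronic energies in the gas phase, barriers from the separated molecules; both levels on geometries from B3LYP-D3(BJ)/def2-SVP. This step's barrier is 11.3 kcal/mol at B3LYP-D3(BJ)/def2-SVP and 16.0 kcal/mol at ωB97M-V/def2-TZVP: it moves by +4.7 kcal/mol. That move has a median of +3.7 kcal/mol in its class (226 steps computed alike) and runs from +2.8 kcal/mol to +6.4 kcal/mol in eight of ten: this step lies inside that span. The barrier at B3LYP-D3(BJ)/def2-SVP with the class's median added came within 2.7 kcal/mol of the barrier at ωB97M-V/def2-TZVP in eight of ten or more of these steps: allow for as much on a next step of the class. For this step the sum is 15.0 kcal/mol and the barrier at ωB97M-V/def2-TZVP 16.0 kcal/mol: 1.0 kcal/mol apart, within the allowance.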